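Bonds to make and break in `NC[NH:4][C:3](=O)[CH3:8]>>NC[N:4]=[C:3]=O.[CH4:8]`: C8-H4 forms, while N4-H4 and C8-C3 break. By its class are meant the steps of two public data sets, computed anew, that share its pattern of bonds formed, broken and changed in order between the same elements.

Start with the reactant, `[CH3:8][C:3](=O)[NH:4]CN`: an acetamide whose nitrogen carries an aminomethyl group. C3 is the carbonyl carbon. It bears the oxygen through a double bond, the methyl carbon C8 and the amide nitrogen N4. C8 has three hydrogens besides its bond to C3, none of them labelled. N4 bears H4, C3 and the methylene carbon of the side chain, and that methylene carbon carries a primary amino group, which has no bond on the list of changes. The molecule is neutral, with no ring and no formal charge.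

Now the changes, label by label. All of them lie among four atoms: H4, N4, C3 and C8. N4-H4 breaks and C8-H4 forms, so H4 swaps a nitrogen partner for a carbon partner. C8-C3 breaks in the same step, so the methyl carbon parts from the carbonyl carbon and takes H4 with it. N4-C3 stays and rises to a double bond. The oxygen on C3 has no bond on the list. At the saddle point the reacting atoms H4, N4, C3 and C8 form a ring of four atoms.

Product side: the isocyanate `NC[N:4]=[C:3]=O`, where C3 now bears N4 and the oxygen alone and N4 has no hydrogen, plus methane, `[CH4:8]`, with H4 as the fourth hydrogen on C8.

Geometries from B3LYP-D3(BJ)/def2-SVP; on them electronic energies in the gas phase, barriers from the minimum at the reactant end of the path. 86.0 kcal/mol at M06-2X/def2-TZVP, 86.2 kcal/mol at ωB97M-V/def2-TZVP: this step's barrier moves by +0.2 kcal/mol between the two. Of its class 175 steps are computed alike: for them that move has a median of -0.5 kcal/mol, and eight of ten lie between -2.0 kcal/mol and +0.7 kcal/mol: this step lies inside that span. Between M06-2X/def2-TZVP and ωB97M-V/def2-TZVP the class's median move is small, -0.5 kcal/mol: on a next step of this class computed alike it is the allowance that counts: 1.5 kcal/mol around the barrier at M06-2X/def2-TZVP with the median added, as in eight of ten or more of these steps. On this step itself 86.0 kcal/mol with the median added gives 85.5 kcal/mol, 0.7 kcal/mol from the 86.2 kcal/mol at ωB97M-V/def2-TZVP: within that allowance; taken as it is, the barrier at M06-2X/def2-TZVP misses that at ωB97M-V/def2-TZVP by 0.2 kcal/mol; this step is itself among the 175 steps counted.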